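`C1CC([C:7]([S:4][CH2:6][CH:8]=[CH2:1])=[CH2:5])C1`

Two bonds define this step: C5-C1 forms and S4-C6 breaks. In the reactant `C1CC([C:7]([S:4][CH2:6][CH:8]=[CH2:1])=[CH2:5])C1` the sulfur atom S4 links two unsaturated units. On one side stands the vinyl unit, in which C7 carries S4, the cyclobutyl ring and a double bond to the methylene carbon C5. On the other side stands the allyl unit, in which the methylene carbon C6 is bonded to S4 and to C8, and C8 is doubly bonded to the terminal carbon C1. The two chain ends, C5 and C1, are both terminal methylene carbons of double bonds. As they join, C5-C7 drops to a single bond and C7-S4 rises to a double bond. In the allyl unit, C8-C1 drops to a single bond and C6-C8 rises to a double bond. The product `C1CC([C:7](=[S:4])[CH2:5][CH2:1][CH:8]=[CH2:6])C1` therefore holds a carbon-sulfur double bond at C7 and a terminal double bond between C8 and C6; the cyclobutyl ring takes no part. At the saddle point the reacting atoms C1, C8, C6, S4, C7 and C5 form a ring of six atoms, and the optimised structure has it in the boat shape. All geometries, those of the saddle point and of the minima on both sides, were optimised at B3LYP-D3(BJ)/def2-SVP in the gas phase; the other levels are single points on them. How high is the barrier, and what does each level make of it? The convention comes first: barriers are counted from the reactant at its lowest located minimum; unless something else is named they are given in electronic energy, in the gas phase, at B3LYP-D3(BJ)/def2-SVP. For the step at the geometry's own level the calculation finds a barrier in electronic energy above the reactant at its lowest located minimum at B3LYP-D3(BJ)/def2-SVP in the gas phase that comes to 22.3 kcal/mol. It is accompanied by a reaction energy of -7.0 kcal/mol in electronic energy between the separate, relaxed molecules of the two sides at B3LYP-D3(BJ)/def2-SVP in the gas phase. What do the two other levels give? With the first of the two basis sets the result is a barrier in electronic energy above the reactant at its lowest located minimum at ωB97X-D/6-311+G(d,p)//B3LYP-D3(BJ)/def2-SVP in the gas phase that comes to 28.9 kcal/mol. Here going from B3LYP-D3(BJ)/def2-SVP to ωB97X-D/6-311+G(d,p)//B3LYP-D3(BJ)/def2-SVP, in electronic energy in the gas phase, raises the barrier, counted from the reactant at its lowest located minimum, by 6.6 kcal/mol. The two sides of the reaction are then separated by a reaction energy of -7.8 kcal/mol in electronic energy between the separate, relaxed molecules of the two sides at ωB97X-D/6-311+G(d,p)//B3LYP-D3(BJ)/def2-SVP in the gas phase. With the second basis set one obtains a barrier in electronic energy above the reactant at its lowest located minimum at ωB97X-D/def2-TZVP//B3LYP-D3(BJ)/def2-SVP in the gas phase that comes to 30.5 kcal/mol. Beside it stands a reaction energy of -5.8 kcal/mol in electronic energy between the separate, relaxed molecules of the two sides at ωB97X-D/def2-TZVP//B3LYP-D3(BJ)/def2-SVP in the gas phase. As for the shift, going from B3LYP-D3(BJ)/def2-SVP to ωB97X-D/def2-TZVP//B3LYP-D3(BJ)/def2-SVP, in electronic energy in the gas phase, raises the barrier, counted from the reactant at its lowest located minimum, by 8.2 kcal/mol.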